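`C=C[N:8]=[N+:4]=[N-:7].CC(C)[C:5]1=[CH:6]CCC1`

The ring in which the bonds change has, at the saddle point, five atoms: N8, N4 and N7 from the azide, C6 and C5 from the alkene of the step `C=C[N:8]=[N+:4]=[N-:7].CC(C)[C:5]1=[CH:6]CCC1>>C=C[N:8]1[N:4]=[N:7][C@@H:6]2CCC[C@:5]12C(C)C`. As drawn, from left to right, this step is a 1,3-dipolar cycloaddition of an azide to an alkene.

In the azide, N8 carries the vinyl group, N4 stands in the middle with the formal positive charge, and N7 is the terminal nitrogen with the formal negative charge. In the alkene, C5 carries the isopropyl group and C6 carries a hydrogen, and both belong to a five-membered carbon ring. Two bonds form, N8-C5 and N7-C6. N8-N4 drops to a single bond, and C5-C6 drops to a single bond. N4-N7 is drawn double on both sides. The product is a bicycle: a new five-membered ring of N8, N4, N7, C6 and C5 shares C5-C6 with the carbon ring.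

The saddle point and the minima on both sides were optimised at B3LYP-D3(BJ)/def2-SVP, and each of the other levels discussed here is a single point on those geometries. A barrier always belongs to some level, and this case leaves open questions. What does a change of basis set do to this barrier, at B3LYP-D3(BJ)/6-31G(d) and at B3LYP-D3(BJ)/def2-TZVP? What does PBE0-D3(BJ)/def2-SVP do, with the basis set of the optimisation kept? The setting, unless another is named: electronic energy, B3LYP-D3(BJ)/def2-SVP, the gas phase, with a barrier measured from the separated molecules.

Take the two changes of basis set in turn. With B3LYP-D3(BJ)/def2-SVP as the reference, B3LYP-D3(BJ)/6-31G(d)//B3LYP-D3(BJ)/def2-SVP gives a barrier, counted from the separated molecules, that is 1.4 kcal/mol lower, in electronic energy in the gas phase. For the other basis set, with B3LYP-D3(BJ)/def2-SVP as the reference, B3LYP-D3(BJ)/def2-TZVP//B3LYP-D3(BJ)/def2-SVP gives a barrier, counted from the separated molecules, that is 4.2 kcal/mol higher, in electronic energy in the gas phase. One level remains, which pairs another functional with the basis set of the optimisation. With B3LYP-D3(BJ)/def2-SVP as the reference, PBE0-D3(BJ)/def2-SVP//B3LYP-D3(BJ)/def2-SVP moves the barrier, counted from the separated molecules, by no more than 0.4 kcal/mol, in electronic energy in the gas phase: the two values count as about the same.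

Now the barriers themselves, in the same sequence. The calculation starts from a barrier of 10.8 kcal/mol at B3LYP-D3(BJ)/def2-SVP in the gas phase, in electronic energy, above the separated molecules. The first single point yields a barrier of 9.4 kcal/mol at B3LYP-D3(BJ)/6-31G(d)//B3LYP-D3(BJ)/def2-SVP in the gas phase, in electronic energy, above the separated molecules. The second yields a barrier of 15.0 kcal/mol at B3LYP-D3(BJ)/def2-TZVP//B3LYP-D3(BJ)/def2-SVP in the gas phase, in electronic energy, above the separated molecules. The single point with the other functional yields a barrier of 11.2 kcal/mol at PBE0-D3(BJ)/def2-SVP//B3LYP-D3(BJ)/def2-SVP in the gas phase, in electronic energy, above the separated molecules.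

What separates the product `C=CN1N=N[C@@H]2CCC[C@@]21C(C)C` from the two reactants at each of these levels? The optimisation level comes with a -31.6 kcal/mol reaction energy at B3LYP-D3(BJ)/def2-SVP in the gas phase, in electronic energy, between the separate, relaxed molecules of the two sides. The two changes of basis set give a -32.7 kcal/mol reaction energy at B3LYP-D3(BJ)/6-31G(d)//B3LYP-D3(BJ)/def2-SVP in the gas phase, in electronic energy, between the separate, relaxed molecules of the two sides and a -24.7 kcal/mol reaction energy at B3LYP-D3(BJ)/def2-TZVP//B3LYP-D3(BJ)/def2-SVP in the gas phase, in electronic energy, between the separate, relaxed molecules of the two sides. The remaining single point gives a -39.0 kcal/mol reaction energy at PBE0-D3(BJ)/def2-SVP//B3LYP-D3(BJ)/def2-SVP in the gas phase, in electronic energy, between the separate, relaxed molecules of the two sides. Outside that comparison, ωB97M-V/def2-TZVP, which benchmarks usually find more accurate, gives this step a barrier of 17.6 kcal/mol and a reaction energy of -34.5 kcal/mol on the same geometries.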